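The question is which bonds change in the step `C1CC([C@H:4]([O:7][CH:9]=[CH2:3])[CH:6]=[CH2:8])C1>>C1CC(/[CH:4]=[CH:6]/[CH2:8][CH2:3][CH:9]=[O:7])C1`, and how high its barrier is.

The ring in which the bonds change exists at the saddle point: the reacting atoms form a ring of six atoms, C3, C9, O7, C4, C6 and C8, and its shape is a boat. Each of these atoms can be found in the reactant, `[CH2:3]=[CH:9][O:7][C@H:4]([CH:6]=[CH2:8])C1CCC1`. O7 is an ether oxygen. On one side it carries a vinyl unit, with C9 bonded to O7 and C3 as the terminal methylene. On the other side it is bonded to C4, a stereocentre that also bears the cyclobutyl group and a second vinyl unit, with C6 bonded to C4 and C8 as the terminal methylene. The six atoms thus make an open chain with a double bond at each end, and the two methylene ends, C3 and C8, are the atoms that can meet. This is the pattern of a Claisen rearrangement.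

Drawn with curved arrows, the change takes three arrows running round these six atoms. C3-C8 forms. O7-C4 breaks. C9-O7 rises to a double bond, and C4-C6 rises to a double bond. C3-C9 drops to a single bond, and C6-C8 drops to a single bond. The four-membered carbon ring is a spectator throughout, and none of its bonds changes.

The product, `[O:7]=[CH:9][CH2:3][CH2:8]/[CH:6]=[CH:4]/C1CCC1`, is an aldehyde, with C9 as the carbonyl carbon and O7 as its oxygen. Two methylene groups, C3 and C8, link that carbonyl carbon to the trans double bond between C6 and C4. The cyclobutyl group stays on C4, which is no longer a stereocentre.

Energies are electronic, at B3LYP-D3(BJ)/def2-SVP; the barrier is counted from the minimum at the reactant end of the path; each number in a solvent rests on single points at the gas-phase geometries and is set against the gas phase; 0.5 kcal/mol or less counts as about the same. For this boat saddle point, the calculation finds a barrier of 29.2 kcal/mol in the gas phase. The conductor-like model lowers the barrier by 1.2 kcal/mol in acetonitrile and lowers it by 0.6 kcal/mol in toluene. SMD lowers the barrier by 1.2 kcal/mol in acetonitrile and lowers it by 1.0 kcal/mol in toluene. For each solvent the two continuum models, the conductor-like one and SMD, give barriers within 0.5 kcal/mol of each other. Charges are IAO charges. The labelled atoms are the four vinyl carbons C3, C9, C6 and C8, the ether oxygen O7 and the carbon C4 that bears the cyclobutyl group; at them C3-C8 forms, O7-C4 breaks, C9-O7 rises to a double bond, C4-C6 rises to a double bond, C3-C9 drops to a single bond and C6-C8 drops to a single bond. The labelled atoms bear about as much charge, whatever its sign, at the transition state as at the reactant end of the path. Take 100 steps computed alike whose labelled atoms bear about as much charge, signs aside, at the transition state: acetonitrile in the conductor-like model lowers the barrier in 55 of them, leaves it about the same in 33 and raises it in 12; this step is among the 55 with the lower barrier; in SMD acetonitrile lowers this step's barrier.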